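`COC(OC)[CH2:1][CH2:3][O:8][CH:5]=[O:4]`

Notes to self on this one. Start with the drawing. C1 is a methylene carbon carrying H1, and its other neighbour is an acetal carbon with two methoxy groups. C3 is a second methylene, joined to C1 and to O8. O8 is the ester oxygen of a formate, with C5 as the formyl carbon and O4 as its carbonyl oxygen.

The step as drawn: `COC(OC)[CH2:1][CH2:3][O:8][CH:5]=[O:4]>>COC(OC)[CH:1]=[CH2:3].[O:8]=[CH:5][OH:4]`.

As drawn, from left to right, this step is an ester pyrolysis (syn elimination of an acid from a carboxylic or carbonic ester).

Reading across the arrow: H1-O4 forms, H1-C1 breaks, C3-O8 breaks, C1-C3 rises to a double bond, O8-C5 rises to a double bond, and C5-O4 drops to a single bond. The reacting atoms H1, C1, C3, O8, C5 and O4 form a ring of six at the transition state.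

The forecaster reasoned that the strong carbon-oxygen bond and the charge separation across the ring would both weigh on the barrier. The forecaster expected C3 to take up partial positive charge as O8 departs, and it reasoned that a primary carbon would have nothing to stabilize that charge. It judged the acetal group to be out of conjugation with the forming double bond, and it expected that group to behave like an ordinary alkyl substituent. The forecaster reasoned that the new double bond and the carbonyl conjugation it mistakenly counted as gained in the acid (the ester already has that conjugation; the real gain there is the O-H bond) would not fully repay the two single bonds lost, and it expected the products to lie above the reactant.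

Now the energies. Energies are given in electronic energy at ωB97M-V/def2-TZVP//B3LYP-D3(BJ)/def2-SVP in the gas phase, unless something else is named, and a barrier is counted from the reactant at its lowest located minimum. Bare electronic energy comes first, and the saddle point stands at a barrier of 51.5 kcal/mol in electronic energy above the reactant at its lowest located minimum at ωB97M-V/def2-TZVP//B3LYP-D3(BJ)/def2-SVP in the gas phase. The blind forecast of 47.0 kcal/mol for the barrier in electronic energy above the reactant at its lowest located minimum at ωB97M-V/def2-TZVP//B3LYP-D3(BJ)/def2-SVP in the gas phase came out 4.5 kcal/mol too low.

Next in the chain comes a barrier of 46.6 kcal/mol in electronic energy with zero-point energy above the reactant at its lowest located minimum at ωB97M-V/def2-TZVP//B3LYP-D3(BJ)/def2-SVP in the gas phase. Enthalpy brings a barrier of 46.7 kcal/mol in enthalpy above the reactant at its lowest located minimum at ωB97M-V/def2-TZVP//B3LYP-D3(BJ)/def2-SVP in the gas phase. Treating all modes as harmonic, the calculation has a barrier of 46.4 kcal/mol in free energy (harmonic, 1 atm) above the reactant at its lowest located minimum at ωB97M-V/def2-TZVP//B3LYP-D3(BJ)/def2-SVP in the gas phase.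

Grimme's treatment of low modes gives each vibration an entropy between that of a harmonic oscillator and that of a free rotor, closer to the rotor the softer the vibration, while zero-point energy and enthalpy stay harmonic. That treatment yields a barrier of 46.5 kcal/mol in free energy (low modes after Grimme, 1 atm) above the reactant at its lowest located minimum at ωB97M-V/def2-TZVP//B3LYP-D3(BJ)/def2-SVP in the gas phase.

The standard state is the final switch, and the harmonic line becomes a barrier of 46.4 kcal/mol in free energy (harmonic, 1 M) above the reactant at its lowest located minimum at ωB97M-V/def2-TZVP//B3LYP-D3(BJ)/def2-SVP in the gas phase. The end of the chain is a barrier of 46.5 kcal/mol in free energy (low modes after Grimme, 1 M) above the reactant at its lowest located minimum at ωB97M-V/def2-TZVP//B3LYP-D3(BJ)/def2-SVP in the gas phase.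

On to where the step leads. The path has an 11.0 kcal/mol reaction energy in electronic energy between the minima at the two ends of the path at B3LYP-D3(BJ)/def2-SVP in the gas phase. The path also has a 9.7 kcal/mol reaction energy in electronic energy between the minima at the two ends of the path at ωB97M-V/def2-TZVP//B3LYP-D3(BJ)/def2-SVP in the gas phase. The step has an 18.7 kcal/mol reaction energy in electronic energy between the separate, relaxed molecules of the two sides at ωB97M-V/def2-TZVP//B3LYP-D3(BJ)/def2-SVP in the gas phase. The blind forecast of 16.0 kcal/mol for the reaction energy in electronic energy between the separate, relaxed molecules of the two sides at ωB97M-V/def2-TZVP//B3LYP-D3(BJ)/def2-SVP in the gas phase came out 2.7 kcal/mol too low.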